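Look first at what sits on the reacting atoms in `CS(=O)(=O)n1[cH:6][cH:7][cH:8][cH:3]1.COC(=O)[CH:4]=[O:2]>>COC(=O)[C@@H:4]1[C@@H:6]2N(S(C)(=O)=O)[C@@H:3]([CH:8]=[CH:7]2)[O:2]1`. On the left you have a five-membered ring: C6 and C3 are the two carbons bonded to the ring nitrogen, and that nitrogen carries a sulfonyl group with a methyl on it. C7 and C8 lie between them, each with one hydrogen. In the second molecule, C4 bears one hydrogen and a methoxycarbonyl group, and it is double-bonded to O2.

As drawn, from left to right, this step is a hetero-Diels-Alder reaction of a diene with a heterodienophile.

What has to change? Two bonds form, C6-C4 and C3-O2. C4-O2 drops to a single bond, C6-C7 drops to a single bond, C8-C3 drops to a single bond, and C7-C8 rises to a double bond. All of that you can read off the drawing.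

Between the two sides, the calculation locates a saddle point. There the reacting atoms form a ring of six atoms, and the shape is exo, with the ester carbonyl group s-cis to the reacting C4-O2 double bond. That saddle point and the minima on both sides were optimised at B3LYP-D3(BJ)/def2-SVP, and every other level you meet today is a single point on those geometries. Two questions are open. How high is the barrier at each level? And how far does each value differ from the one at the geometry's own level?

First the convention: energies are given in electronic energy at B3LYP-D3(BJ)/def2-SVP in the gas phase and a barrier is counted from the separated molecules, unless something else is named. So how high is the climb? The calculation finds a barrier that comes to 16.8 kcal/mol in electronic energy above the separated molecules at B3LYP-D3(BJ)/def2-SVP in the gas phase. And the two ends of the path? Here you have a reaction energy that comes to 5.8 kcal/mol in electronic energy between the separate, relaxed molecules of the two sides at B3LYP-D3(BJ)/def2-SVP in the gas phase.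

Now keep the functional and change the basis set. What do you get? On those same geometries you have a barrier that comes to 15.8 kcal/mol in electronic energy above the separated molecules at B3LYP-D3(BJ)/6-31G(d)//B3LYP-D3(BJ)/def2-SVP in the gas phase. Beside it stands a reaction energy that comes to 4.2 kcal/mol in electronic energy between the separate, relaxed molecules of the two sides at B3LYP-D3(BJ)/6-31G(d)//B3LYP-D3(BJ)/def2-SVP in the gas phase. Set against B3LYP-D3(BJ)/def2-SVP, B3LYP-D3(BJ)/6-31G(d)//B3LYP-D3(BJ)/def2-SVP moves the barrier, counted from the separated molecules, by 1.0 kcal/mol: the two values count as about the same; both barriers are in electronic energy in the gas phase.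

Next, keep the basis set of the geometry's own level and change the functional. Here you find a barrier that comes to 18.7 kcal/mol in electronic energy above the separated molecules at ωB97X-D/def2-SVP//B3LYP-D3(BJ)/def2-SVP in the gas phase. The two ends are separated by a reaction energy that comes to 2.8 kcal/mol in electronic energy between the separate, relaxed molecules of the two sides at ωB97X-D/def2-SVP//B3LYP-D3(BJ)/def2-SVP in the gas phase. Set against B3LYP-D3(BJ)/def2-SVP, ωB97X-D/def2-SVP//B3LYP-D3(BJ)/def2-SVP raises the barrier, counted from the separated molecules, by 1.9 kcal/mol; both barriers are in electronic energy in the gas phase.

The final level changes both the functional and the basis set. What comes out? You read a barrier that comes to 20.5 kcal/mol in electronic energy above the separated molecules at ωB97M-V/def2-TZVP//B3LYP-D3(BJ)/def2-SVP in the gas phase. With it goes a reaction energy that comes to 4.0 kcal/mol in electronic energy between the separate, relaxed molecules of the two sides at ωB97M-V/def2-TZVP//B3LYP-D3(BJ)/def2-SVP in the gas phase. Set against B3LYP-D3(BJ)/def2-SVP, ωB97M-V/def2-TZVP//B3LYP-D3(BJ)/def2-SVP raises the barrier, counted from the separated molecules, by 3.7 kcal/mol; both barriers are in electronic energy in the gas phase.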